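`CC(C)(C)C1CC[C:8](=[O+:6][O-:2])CC1`

C8-O2 has to be made, and C8-O6 drops to a single bond. The reaction as drawn is `CC(C)(C)C1CC[C:8](=[O+:6][O-:2])CC1>>CC(C)(C)C1CC[C:8]2(CC1)[O:6][O:2]2`. The step drawn here, read from left to right, is a closure of a carbonyl oxide to a dioxirane.

On the left, C8 is a ring carbon with a double bond to O6, and O6 carries a single bond to O2. O6 bears the formal positive charge and O2 the formal negative one. O2 has no bond to carbon there. On the right, C8 is bonded to both oxygens, the two oxygens are still bonded to each other, and neither bears a formal charge. The product holds a three-membered ring made of one carbon and two oxygens, and this ring shares its carbon with the six-membered ring. The six-membered carbon ring is the same on both sides. Its tert-butyl group stands on the ring carbon across from C8, and none of the bonds of that group is drawn to change.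

Throughout, the bond orders are of Wiberg's kind, in the IAO basis and the charges are IAO charges. For the energies, unless something else is named, barriers are counted from the minimum at the reactant end of the path and given in electronic energy, in the gas phase, at B3LYP-D3(BJ)/def2-SVP.

The first thing to settle is the climb from the left-hand structure to the saddle point. How high is the barrier? The calculation gives a 21.6 kcal/mol barrier at B3LYP-D3(BJ)/def2-SVP in the gas phase, in electronic energy, above the minimum at the reactant end of the path. Beside it stands a 19.1 kcal/mol barrier at ωB97M-V/def2-TZVP//B3LYP-D3(BJ)/def2-SVP in the gas phase, in electronic energy, above the minimum at the reactant end of the path.

A height leaves the place of the saddle point on the path open. Where does the transition state lie? 2% of the stretch of the path in which the bonds change lies before the transition state.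

That place is one measure, and the progress of the bonds is another. How far has the bond change come at the transition state? Judged by how far the bond change has come at the transition state, 7% (under 40% early, over 60% late), the transition state is early; the per cent of the stretch says where it lies on the way, which is another measure. The path runs in one stage.

The atoms to follow from here are C8 and O2, which stand unbonded on the left. For these two atoms, once 22% of the stretch of the path in which the bonds change lies behind, the electronic energy at B3LYP-D3(BJ)/def2-SVP in the gas phase has come to 19.8 kcal/mol above the minimum at the reactant end of the path; C8-O2 measures 1.92 Å (bond order 0.48).

At what point of the stretch is the new bond half changed? C8-O2 is half changed at 40% of the stretch of the path in which the bonds change.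

C8-O2 is again the bond to look at: once 93% of the stretch of the path in which the bonds change lies behind, the electronic energy at B3LYP-D3(BJ)/def2-SVP in the gas phase has come to 9.4 kcal/mol below the minimum at the reactant end of the path; C8-O2 measures 1.49 Å (bond order 0.86). The point at 93% of that stretch is not the path's end: its energy stands 11.6 kcal/mol above the minimum at the product end of the path. Between the two minima, the calculation has a -21.0 kcal/mol reaction energy at B3LYP-D3(BJ)/def2-SVP in the gas phase, in electronic energy, between the minima at the two ends of the path.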